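`COC(=O)[N:3]=[N+:6]=[N-:4].CC[CH:5]=[C:8](C)C`

Student: What does swapping the ethyl group on C5 for a methoxycarbonyloxy group do to this ring closure?

Tutor: That swap is the single change between the two reactions. The alkene partner goes from `CC[CH:5]=[C:8](C)C` to `COC(=O)O[CH:5]=[C:8](C)C`, and the other molecule, `COC(=O)[N:3]=[N+:6]=[N-:4]`, is shared by both members. The atom attached to C5 is a carbon in the ethyl member and an oxygen in the methoxycarbonyloxy member. Let us look at where that atom sits, using the reaction as drawn for the methoxycarbonyloxy member: `COC(=O)[N:3]=[N+:6]=[N-:4].COC(=O)O[CH:5]=[C:8](C)C>>COC(=O)O[C@@H:5]1[N:3](C(=O)OC)[N:6]=[N:4][C:8]1(C)C`. The new bonds are N3-C5 and N4-C8, and they close a five-membered ring. C5-C8 drops to a single bond, and N3-N6 drops to a single bond. The varied group therefore stands directly on an atom that gains a bond.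

Three questions are open. How high is the barrier for each member? What happens at the transition state, bond by bond and atom by atom? Where does each step end?

Start with the energies, and with their convention: what follows is electronic energy at ωB97M-V/def2-TZVP on geometries from B3LYP-D3(BJ)/def2-SVP in the gas phase, with each barrier counted from the separated molecules, wherever nothing else is named. In the calculation, going from the ethyl member to the methoxycarbonyloxy member raises the barrier in electronic energy above the separated molecules at ωB97M-V/def2-TZVP//B3LYP-D3(BJ)/def2-SVP in the gas phase by 1.2 kcal/mol, from 20.2 kcal/mol to 21.4 kcal/mol.

Now we turn to the two transition states, with one convention to settle beforehand: bond orders are Wiberg bond orders in the IAO basis and charges are IAO charges, at B3LYP-D3(BJ)/def2-SVP. On their place along the path, the transition state is early in both members.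

The group stands on C5. The bond to ask about next is N3-C5, and then N4-C8, at the other carbon of the alkene. For these two bonds and their nitrogen ends, the two members are about the same in the mean share of their change in bond order that the two forming bonds have made, the charge on N3, the charge on N4 and the synchronicity, all at the transition state.

What about C5 itself, the atom that carries the change? In the calculation, the charge on C5 at the transition state of the methoxycarbonyloxy member, 0.09 e, is more positive than that at the transition state of the ethyl member, -0.06 e. Its neighbour in the ring deserves a look as well, and there the calculation finds a charge of 0.01 e on C8 at the transition state of the methoxycarbonyloxy member and a charge of 0.03 e on C8 at the transition state of the ethyl member.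

Now follow each path to its end. The ring is closed in `COC(=O)O[C@@H]1N(C(=O)OC)N=NC1(C)C` for the methoxycarbonyloxy member and in `CC[C@H]1N(C(=O)OC)N=NC1(C)C` for the ethyl member. For these two ring closures, the reaction energy in electronic energy between the separate, relaxed molecules of the two sides at ωB97M-V/def2-TZVP//B3LYP-D3(BJ)/def2-SVP in the gas phase for the methoxycarbonyloxy member, -35.5 kcal/mol, is lower than that for the ethyl member, -34.1 kcal/mol.

One more question remains: how do the two barriers look at the level that supplied the geometries? The calculation adds that the barrier in electronic energy above the separated molecules at B3LYP-D3(BJ)/def2-SVP in the gas phase for the ethyl member, 12.6 kcal/mol, and that for the methoxycarbonyloxy member, 13.5 kcal/mol, are about the same.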